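Student: What exactly changes in this nitro compound when it comes apart?

Tutor: Begin with the groups on and next to the reacting atoms in `CC(C)(C)[C@:2]1([N+:5](=[O:8])[O-:4])CCC[CH2:7]1>>CC(C)(C)[C:2]1=[CH:7]CCC1.[N:5](=[O:8])[OH:4]`. The step drawn here, read from left to right, is a five-centre loss of nitrous acid from a nitroalkane. The left side holds one molecule, a five-membered carbon ring. Its ring carbon C2 bears a tert-butyl group and a nitro group, attached through the nitrogen N5. N5 carries a formal plus charge, with O8 doubly bonded to it, and O4 is singly bonded to it and carries a formal minus charge. Next to C2 in the ring stands C7, a methylene carbon, and one of its two hydrogens is named H7. The right side holds two molecules. One is a cyclopentene with the tert-butyl group on C2 and a single hydrogen on C7. The other is nitrous acid, where N5 is doubly bonded to O8 and singly bonded to O4, O4 carries the former H7, and neither N5 nor O4 has a formal charge. The new bond is H7-O4, as H7 passes from C7 to O4. H7-C7 is lost with that transfer. C2-N5 breaks, which parts the nitrogen from the ring. C7-C2 rises to a double bond.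

Electronic energies in the gas phase are used throughout; both levels are run on one set of geometries, from B3LYP-D3(BJ)/def2-SVP; by reaction energy is meant the difference between the separate, relaxed molecules of the two sides. This step's reaction energy reads 23.9 kcal/mol at B3LYP-D3(BJ)/def2-SVP and 18.2 kcal/mol at ωB97M-V/def2-TZVP: the reaction energy shifts by -5.7 kcal/mol. For this class (66 counted steps), the median shift is -5.2 kcal/mol and eight of ten fall between -6.1 kcal/mol and -4.2 kcal/mol; this step is among those counted and lies inside that span. Given a further step of the class, take 5.2 kcal/mol off the value at B3LYP-D3(BJ)/def2-SVP, and the result estimates its reaction energy at ωB97M-V/def2-TZVP, usually to within 1.0 kcal/mol, as far as that span reaches from the median; such a margin covers the move from one level to the other and says nothing of the error left at the second. This step by the rule: 23.9 kcal/mol less 5.2 kcal/mol comes to 18.7 kcal/mol, against 18.2 kcal/mol at ωB97M-V/def2-TZVP, a gap of 0.5 kcal/mol, inside the margin.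

How often such an estimate holds was counted on some computed cases of the class; for further cases it may hold less often.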